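`C[C:8]1=[C:6](c2ccc(Cl)cc2)[C@H:1]2CC[C@@H:9]1[C:3]2=[O:5]>>C[C:8]1=[CH:9]CC[CH:1]=[C:6]1c1ccc(Cl)cc1.[C-:3]#[O+:5]`

`C[C:8]1=[C:6](c2ccccc2)[C@@H:1]2CC[C@H:9]1[C:3]2=[O:5]>>C[C:8]1=[CH:9]CC[CH:1]=[C:6]1c1ccccc1.[C-:3]#[O+:5]`

The two reactions drawn here belong to one class: read from left to right, each is a cheletropic loss of carbon monoxide from a cyclic ketone to a diene.

One chlorine atom separates the two starting ketones: the 4-chlorophenyl member carries it on the aryl ring, at the carbon opposite the point of attachment, and the phenyl member has a hydrogen there. Each ketone is a bridged bicycle built on a six-membered carbon ring, made up of C1, C6, C8, C9 and two methylene carbons. The carbonyl carbon C3 spans that ring as a one-atom bridge, bonded to the bridgehead carbons C1 and C9, and it carries O5. C6 and C8 share the double bond of the ring; C8 bears a methyl group and C6 bears the aryl group. In both members, C1-C3 and C9-C3 break, and the bridge leaves as carbon monoxide, made of C3 and O5. Within the ring, C6-C8 drops to a single bond, while C1-C6 and C8-C9 each rise to a double bond; in the leaving bridge, C3-O5 rises to a triple bond. The aryl group stands on C6, which is bonded directly to C1, an end of a breaking bond. The chlorine stands further off, across the aryl ring from C6. The other product is a six-membered ring diene, with the methyl group on C8 and the aryl group on C6.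

Every barrier below is an electronic energy in the gas phase; two barriers that lie 1.0 kcal/mol or less apart count as too close to call; no structure is optimised anew for either level: the geometries are those of B3LYP-D3(BJ)/def2-SVP; a barrier means, for both members, the height above the reactant at its lowest located minimum.

The 4-chlorophenyl member's barrier stands at 38.3 kcal/mol and the phenyl member's at 37.2 kcal/mol at M06-2X/def2-TZVP; between the two lies a gap of 1.1 kcal/mol, the phenyl member being the lower.

At ωB97M-V/def2-TZVP the calculation gives 40.5 kcal/mol for the 4-chlorophenyl member and 39.6 kcal/mol for the phenyl member; at 0.9 kcal/mol apart the two are too close to call.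

The barriers move by +2.2 kcal/mol for the 4-chlorophenyl member and by +2.4 kcal/mol for the phenyl member between M06-2X/def2-TZVP and ωB97M-V/def2-TZVP; the phenyl member's barrier less the 4-chlorophenyl member's makes a gap of -1.1 kcal/mol before the change and of -0.9 kcal/mol after, a move of 0.2 kcal/mol.

With 320 pairs of 264 reactions of this class counted, a gap moves by 0.2 kcal/mol in the median where a barrier moves by 2.4 kcal/mol (sizes alone), and by 0.4 kcal/mol or less in eight pairs of ten; of the 144 pairs whose gap is called at M06-2X/def2-TZVP, the order is kept at ωB97M-V/def2-TZVP by 123, turned round by none and too close to call for 21; the count holds this pair too.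

For a further pair of this class, take the gap at M06-2X/def2-TZVP as the estimate of the gap at ωB97M-V/def2-TZVP, usually to within 0.4 kcal/mol; the barriers themselves move at least twice as far: 2.4 kcal/mol in the median against 0.2 kcal/mol; how true either level is lies outside these numbers.

This pair's gap moves by 0.2 kcal/mol, within the 0.4 kcal/mol that eight of ten keep; the order of the two is called at M06-2X/def2-TZVP and too close to call at ωB97M-V/def2-TZVP.

How often such an estimate holds was counted on some computed cases of the class; for further cases it may hold less often.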